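What sits on the reacting atoms? In `c1ccc([N-:8][N+:7]#[CH:4])cc1` a phenyl ring stands on N8, C4 carries one hydrogen, and N7 lies between them. In `c1cc(C[C:3]#[CH:2])co1` C2 is the alkyne end with its hydrogen, and C3 bears a methylene group that leads to a furan ring. The whole step is drawn as `c1ccc([N-:8][N+:7]#[CH:4])cc1.c1cc(C[C:3]#[CH:2])co1>>c1ccc(-[n:8]2[n:7][cH:4][c:3](Cc3ccoc3)[cH:2]2)cc1`. The step drawn here, read from left to right, is a 1,3-dipolar cycloaddition of a nitrile imine to an alkyne.

The bonds to watch are C4-C3 and N8-C2: two bonds form, and the product carries a new ring of five atoms, with the phenyl ring on N8 and the furan-bearing methylene group on C3. At the saddle point the reacting atoms form a ring of five atoms. That saddle point and the minima on both sides were optimised at B3LYP-D3(BJ)/def2-SVP, and each other level below is a single point on those geometries.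

What has to be known before a barrier for this step means anything? The level of theory, for a start. How high is the saddle point at the level of its own geometry? What do the other levels give for these structures, and how far apart do the numbers lie?

What follows is electronic energy at B3LYP-D3(BJ)/def2-SVP in the gas phase, with each barrier counted from the separated molecules, wherever nothing else is named. The saddle point has a 5.0 kcal/mol barrier at B3LYP-D3(BJ)/def2-SVP in the gas phase, in electronic energy, above the separated molecules. The first single point keeps the basis set and brings an 11.9 kcal/mol barrier at B3LYP/def2-SVP//B3LYP-D3(BJ)/def2-SVP in the gas phase, in electronic energy, above the separated molecules. The second single point takes another basis set and comes to a 7.1 kcal/mol barrier at B3LYP-D3(BJ)/def2-TZVP//B3LYP-D3(BJ)/def2-SVP in the gas phase, in electronic energy, above the separated molecules. The third, with another functional and another basis set, yields a 6.7 kcal/mol barrier at M06-2X/6-31G(d)//B3LYP-D3(BJ)/def2-SVP in the gas phase, in electronic energy, above the separated molecules.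

Now the reaction energies. The geometry's own level brings a -107.8 kcal/mol reaction energy at B3LYP-D3(BJ)/def2-SVP in the gas phase, in electronic energy, between the separate, relaxed molecules of the two sides. The first single point has a -101.1 kcal/mol reaction energy at B3LYP/def2-SVP//B3LYP-D3(BJ)/def2-SVP in the gas phase, in electronic energy, between the separate, relaxed molecules of the two sides. The second comes to a -100.0 kcal/mol reaction energy at B3LYP-D3(BJ)/def2-TZVP//B3LYP-D3(BJ)/def2-SVP in the gas phase, in electronic energy, between the separate, relaxed molecules of the two sides. The third yields a -113.8 kcal/mol reaction energy at M06-2X/6-31G(d)//B3LYP-D3(BJ)/def2-SVP in the gas phase, in electronic energy, between the separate, relaxed molecules of the two sides.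

How far does each single point stand from the geometry's own level? For the first, set against B3LYP-D3(BJ)/def2-SVP, B3LYP/def2-SVP//B3LYP-D3(BJ)/def2-SVP raises the barrier, counted from the separated molecules, by 6.9 kcal/mol; both barriers are in electronic energy in the gas phase. For the second, set against B3LYP-D3(BJ)/def2-SVP, B3LYP-D3(BJ)/def2-TZVP//B3LYP-D3(BJ)/def2-SVP raises the barrier, counted from the separated molecules, by 2.1 kcal/mol; both barriers are in electronic energy in the gas phase. And for the third, set against B3LYP-D3(BJ)/def2-SVP, M06-2X/6-31G(d)//B3LYP-D3(BJ)/def2-SVP raises the barrier, counted from the separated molecules, by 1.7 kcal/mol; both barriers are in electronic energy in the gas phase.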